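What can be trusted before any energy is known? Only the drawing. In `CC[N+:3](=[CH2:6])[O-:4]` the nitrogen N3 bears an ethyl group, a formal positive charge and two reacting neighbours: the methylene end C6, joined by a double bond, and O4, joined by a single bond and carrying the formal negative charge. In `O=C(C(F)(F)F)[CH:8]=[CH2:7]` the double bond runs between C7, a bare methylene end, and C8, which bears the trifluoroacetyl group.

Which bonds must change? C6 and O4 are the two ends that have to reach the alkene, and C7 and C8 are the two places they can reach, so two pairings exist. With the substituted carbon at carbon, C6-C8 forms and O4-C7 forms. With the substituted carbon at oxygen, C6-C7 forms and O4-C8 forms. On either pairing C6-N3 drops to a single bond and C7-C8 drops to a single bond. The drawn products each hold a ring of five atoms. Written out, the pairing at carbon is `CC[N+:3](=[CH2:6])[O-:4].O=C(C(F)(F)F)[CH:8]=[CH2:7]>>CC[N:3]1[CH2:6][C@H:8](C(=O)C(F)(F)F)[CH2:7][O:4]1`, and the pairing at oxygen is `CC[N+:3](=[CH2:6])[O-:4].O=C(C(F)(F)F)[CH:8]=[CH2:7]>>CC[N:3]1[CH2:6][CH2:7][C@H:8](C(=O)C(F)(F)F)[O:4]1`.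

Does that exhaust the fork? Each pairing comes as an exo and an endo path, all four with the carbonyl group s-cis to the C7-C8 double bond, and the bonds that change are the same within a pairing. That makes four names to keep apart: the exo substituted carbon at carbon path, the endo substituted carbon at oxygen path, the exo substituted carbon at oxygen path and the endo substituted carbon at carbon path. The two paths at oxygen end in the same drawn product, `CC[N:3]1[CH2:6][CH2:7][C@H:8](C(=O)C(F)(F)F)[O:4]1`, while those at carbon end in `CC[N:3]1[CH2:6][C@H:8](C(=O)C(F)(F)F)[CH2:7][O:4]1` and `CC[N:3]1[CH2:6][C@@H:8](C(=O)C(F)(F)F)[CH2:7][O:4]1`, drawn as mirror images. The hand drawn is arbitrary, since each path gives both enantiomers of its product.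

What should one expect from the structures alone? The forecaster reasoned that the trifluoroacetyl group would make the alkene poor in electrons, and that the filled orbital of the C6, N3 and O4 unit would then control the approach. It reasoned that this filled orbital would be concentrated on O4 and that the empty orbital of the alkene would be concentrated on C7. Matching these lobes would put O4 on C7 and C6 on C8, so the two paths at carbon should have lower barriers than the two at oxygen. The forecaster argued that an endo path would gain a favourable contact between the carbonyl oxygen and N3, and that each exo path should lie above its endo partner. The forecaster expected a further penalty from the trifluoroacetyl group meeting the lone pairs of O4. The order should run from the endo path at carbon through the exo path at carbon and the endo path at oxygen to the exo path at oxygen.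

Energies are given in electronic energy at ωB97M-V/def2-TZVP//B3LYP-D3(BJ)/def2-SVP in the gas phase, unless something else is named, and a barrier is counted from the separated molecules. The blind forecast that the barriers would rise in the order the endo substituted carbon at carbon path, the exo substituted carbon at carbon path, the endo substituted carbon at oxygen path and the exo substituted carbon at oxygen path holds as far as the calculation tells them apart: in rising order of the barrier in electronic energy above the separated molecules at ωB97M-V/def2-TZVP//B3LYP-D3(BJ)/def2-SVP in the gas phase: the endo substituted carbon at carbon path, -0.4 kcal/mol; the endo substituted carbon at oxygen path, 3.3 kcal/mol, and the exo substituted carbon at carbon path, 3.3 kcal/mol, about the same; the exo substituted carbon at oxygen path, 4.5 kcal/mol.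

Can the two endo paths be told apart? The endo substituted carbon at carbon path is favoured over the endo substituted carbon at oxygen path, of the paths computed: the barrier in electronic energy above the separated molecules at ωB97M-V/def2-TZVP//B3LYP-D3(BJ)/def2-SVP in the gas phase of the endo substituted carbon at carbon path lies 3.7 kcal/mol below that of the endo substituted carbon at oxygen path. And the two paths at carbon? Here the barrier in electronic energy above the separated molecules at ωB97M-V/def2-TZVP//B3LYP-D3(BJ)/def2-SVP in the gas phase of the endo substituted carbon at carbon path lies 3.7 kcal/mol below that of the exo substituted carbon at carbon path. Across all four paths the calculation spans a range of 4.9 kcal/mol between the lowest and the highest value of the barrier in electronic energy above the separated molecules at ωB97M-V/def2-TZVP//B3LYP-D3(BJ)/def2-SVP in the gas phase in the series.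

Do the paths differ once the ring has closed? In rising order of the reaction energy in electronic energy between the separate, relaxed molecules of the two sides at ωB97M-V/def2-TZVP//B3LYP-D3(BJ)/def2-SVP in the gas phase: the endo substituted carbon at carbon path, -32.4 kcal/mol, and the exo substituted carbon at carbon path, -32.4 kcal/mol, and the endo substituted carbon at oxygen path, -32.2 kcal/mol, and the exo substituted carbon at oxygen path, -32.2 kcal/mol, about the same.

What, then, has happened at each transition state? For that one must ask how far each forming bond has come, and the bond orders are of Wiberg's kind, in the IAO basis, at B3LYP-D3(BJ)/def2-SVP. Begin with the exo substituted carbon at carbon path. C6-C8 has made 28% of its change in bond order at the transition state of the exo substituted carbon at carbon path, and O4-C7 has made 51% of its change in bond order. On average the two forming bonds stand at 40% of their change in bond order, and the transition state of the exo substituted carbon at carbon path is early.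

Does the endo substituted carbon at oxygen path look the same? C6-C7 has made 49% of its change in bond order at the transition state of the endo substituted carbon at oxygen path, and O4-C8 has made 19% of its change in bond order. On average the two forming bonds stand at 34% of their change in bond order, and the transition state of the endo substituted carbon at oxygen path is early.

Its exo partner is next. C6-C7 has made 48% of its change in bond order at the transition state of the exo substituted carbon at oxygen path, and O4-C8 has made 23% of its change in bond order. On average the two forming bonds stand at 36% of their change in bond order, and the transition state of the exo substituted carbon at oxygen path is early.

That leaves the endo substituted carbon at carbon path. C6-C8 has made 22% of its change in bond order at the transition state of the endo substituted carbon at carbon path, and O4-C7 has made 58% of its change in bond order. On average the two forming bonds stand at 40% of their change in bond order, and the transition state of the endo substituted carbon at carbon path is central.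

Can the balance between the two forming bonds be put in one number for each path? In rising order of the synchronicity at the transition state: the endo substituted carbon at carbon path, 0.56, and the endo substituted carbon at oxygen path, 0.56, about the same; the exo substituted carbon at oxygen path, 0.65; the exo substituted carbon at carbon path, 0.71.

One doubt remains: do these barriers hang on the method? The level used for the geometries has a barrier on the exo substituted carbon at carbon path of -0.8 kcal/mol in electronic energy above the separated molecules at B3LYP-D3(BJ)/def2-SVP in the gas phase and a barrier on the endo substituted carbon at oxygen path of -4.0 kcal/mol in electronic energy above the separated molecules at B3LYP-D3(BJ)/def2-SVP in the gas phase. Beside them stand a barrier on the exo substituted carbon at oxygen path of -2.4 kcal/mol in electronic energy above the separated molecules at B3LYP-D3(BJ)/def2-SVP in the gas phase and a barrier on the endo substituted carbon at carbon path of -4.9 kcal/mol in electronic energy above the separated molecules at B3LYP-D3(BJ)/def2-SVP in the gas phase.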